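Notes for later, one ring opening, read off the drawing. In `CO[C:2]1=[CH:1][CH:4]=[CH:9][S:3][C:8]1(C)C` two methyl groups sit on C8, the saturated ring carbon, and a methoxy group sits on C2, its carbon neighbour in the ring. The other neighbour of C8 is the ring sulfur S3. C1, C4 and C9 each carry one hydrogen. The molecule is a single ring of six atoms, five carbons and one sulfur, with two carbon-carbon double bonds drawn in it. The reacting bond is S3-C8: it breaks, the ring opens, and the product is the open chain `CO[C:2](/[CH:1]=[CH:4]\[CH:9]=[S:3])=[C:8](C)C`. S3 now sits at one end of the chain, bound to C9 alone, and S3-C9 rises to a double bond, a thiocarbonyl group with one hydrogen on C9. At the other end C8-C2 rises to a double bond, and C8 is now an alkene carbon with no sulfur on it. Between these two ends, C2-C1 drops to a single bond, C4-C9 drops to a single bond, and C1-C4 rises to a double bond, drawn cis in the middle of the chain.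

A card (the numbers of one class's reactions, counted together) of this reaction's class rests on 37 reactions that we have computed ourselves; each is, as drawn, a six-electron ring opening of a 2H-thiopyran, in which the bond from sulfur to the saturated ring carbon breaks, to an open-chain thiocarbonyl compound with a cis middle double bond; they all start from 2,2-dimethyl-2H-thiopyran, a 2,2-dimethyl-2H-thiopyran with one further group at position 3, 4, 5 or 6, or a 2H-thiopyran whose only group stands at position 6. All energies here are electronic, at ωB97M-V/def2-TZVP//B3LYP-D3(BJ)/def2-SVP in the gas phase, and a barrier is measured from the minimum at the reactant end of the path. 31.6 kcal/mol is the card's median barrier, and 30.2 kcal/mol to 32.4 kcal/mol holds eight of ten of its barriers. With each member left out in turn, the median of the others misses its barrier by 1.2 kcal/mol on the mean and comes within two kcal/mol for 89% of them. The estimate for this reaction is 31.5 kcal/mol: the median of the members beside it. Computed for this reaction itself, the barrier is 37.3 kcal/mol. Held against the range that eight in ten of the card's barriers fill, this barrier lies over its upper end. 5.8 kcal/mol too low: so the estimate came out, a miss larger than the card's mean error of 1.2 kcal/mol. At the saddle point, S3-C8: between 2.61 Å and 2.70 Å in eight of ten of the card's reactions, 2.65 Å by the card's estimate, 2.70 Å in the calculation.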